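Here is the problem as it is set. The reaction is `[H]/N=[CH:9]/[C:5](C)(C)[C:2](=O)[O:8]C>>C[C:5](C)=[C:2]=O.[H]/N=[CH:9]/[O:8]C`, in which one molecule gives two. How high is the barrier, and what is the reaction energy? The saddle point and the energies are the RGD1 data set's: electronic energies at B3LYP-D3/TZVP in the gas phase, each side as the set optimised it, each molecule on its own. The set assigned the saddle point to this reaction with a trained classifier and reports no path followed from it at a DFT level. Bond orders (Wiberg, IAO basis) and IAO charges are ours, at B3LYP-D3(BJ)/def2-SVP on the set's geometries.

You read the structures before anything else. In the reactant `[H]/N=[CH:9]/[C:5](C)(C)[C:2](=O)[O:8]C`, C5 carries two methyl groups, the imine carbon C9 and the ester carbon C2, and O8 is the methoxy oxygen on C2. In the products, O8 sits on C9. Which bonds change? C9-O8 forms. C5-C9 breaks and C2-O8 breaks. The reacting atoms C9, C5, C2 and O8 form a ring of four atoms at the transition state.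

What would you expect from the structures alone? The forecaster reasoned that a four-centre arrangement of this kind should be costly. It thought that the imine carbon could take up a lone pair of O8, and that the two methyl groups on C5 would stabilise the developing double bond. It reasoned that these features should soften the cost. For the geometry, the forecaster expected C5-C9 to be stretched well beyond a single bond. It expected C9-O8 to be only partly formed, since it thought that O8 must attack C9 before C5 can leave.

Now the calculation. For the climb it returns a barrier above the reactant that comes to 77.0 kcal/mol. The blind forecast of 62.0 kcal/mol for the barrier lies 15.0 kcal/mol under the calculated value. On the product side you find a reaction energy of 32.5 kcal/mol. The way back has a 44.5 kcal/mol reverse barrier above the separate products.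

How does the ring look at the saddle point? The optimised structure has 1.61 Å for C9-O8 and 2.04 Å for C5-C9 and 1.63 Å for C2-O8 at the transition state. For the new bond, the forecast of 1.85 Å for C9-O8 is 0.24 Å longer than the calculated value. As to the breaking carbon-carbon bond: the forecast of 2.00 Å for C5-C9 is 0.04 Å shorter than the calculated value and counts as a hit. How far have these two come? At the transition state, C5-C9 and C9-O8 are about equally far along.

The answer: a barrier of 77.0 kcal/mol above the reactant at B3LYP-D3/TZVP; a reaction energy of 32.5 kcal/mol at B3LYP-D3/TZVP.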